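For `O=Cc1cccc([C:10]2=[CH:1][C:3](=[O:7])[C:8](=[O:2])[O:6]2)c1>>O=Cc1cccc([C:10]([CH:1]=[C:3]=[O:7])=[O:6])c1.[C-:8]#[O+:2]`, the bonds that have to break are O6-C8 and C8-C3, and none forms. The step drawn here, read from left to right, is a loss of carbon monoxide from a furan-2,3-dione to an alpha-oxoketene.

Now the reactant, `O=Cc1cccc([C:10]2=[CH:1][C:3](=[O:7])[C:8](=[O:2])[O:6]2)c1`. Its five-membered ring runs C10, C1, C3, C8, O6 and back to C10, with O6 as the one ring oxygen. Two neighbouring ring carbons carry carbonyl oxygens outside the ring: C3 bears O7 as a ketone, and C8 bears O2 and is also bonded to O6, which makes C8 a cyclic ester carbon. The ring's one carbon-carbon double bond lies between C10 and C1. C1 carries a single hydrogen. C10 carries the aryl group, a benzene ring with a formyl group meta to the point of attachment. Nothing on that benzene ring or its formyl group is among the bonds that change.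

Both bonds that break are at C8, and they are its two ring bonds. O2 is the one atom that stays on it. C8 and O2 leave as carbon monoxide, `[C-:8]#[O+:2]`, where C8-O2 is drawn as a triple bond, with a formal negative charge on C8 and a formal positive charge on O2. The other product, `[O:7]=[C:3]=[CH:1][C:10](=[O:6])c1cccc(C=O)c1`, is an open chain. O6-C10 rises to a double bond, giving a ketone at C10 next to the aryl group. C1-C10 drops to a single bond. C3-C1 rises to a double bond, and C3 is doubly bonded to both C1 and O7, the ketene unit.

Gas phase, electronic energies, barriers from the reactant at its lowest located minimum; the geometries come from B3LYP-D3(BJ)/def2-SVP. At B3LYP-D3(BJ)/def2-SVP this step's barrier is 27.5 kcal/mol, at ωB97M-V/def2-TZVP 27.5 kcal/mol: a move by 0.0 kcal/mol. For that change the class's median is -0.5 kcal/mol over 219 steps computed alike; eight of ten lie between -2.4 kcal/mol and +0.3 kcal/mol; this step lies inside that span. A small median move, -0.5 kcal/mol: on a next step of this class computed alike allow for 1.9 kcal/mol around the barrier at B3LYP-D3(BJ)/def2-SVP with the median added: so near the sum came to the barrier at ωB97M-V/def2-TZVP in eight of ten or more of these steps. Held against this step: the sum, 27.0 kcal/mol, lies 0.5 kcal/mol from the barrier at ωB97M-V/def2-TZVP, 27.5 kcal/mol: inside the allowance.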